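`CC(C)[C:7](C)=[C:8]=O.CO[C:2](C)=[C:6]=O`

Methyl groups sit on both substituted ketene carbons, C7 and C2, in the step as drawn: `CC(C)[C:7](C)=[C:8]=O.CO[C:2](C)=[C:6]=O>>CO[C@:2]1(C)[C:8](=O)[C@:7](C)(C(C)C)[C:6]1=O`. As drawn, from left to right, this step is a [2+2] cycloaddition of two ketenes to a cyclobutane-1,3-dione. In `CC(C)[C:7](C)=[C:8]=O`, C7 carries a methyl group and an isopropyl group and is double-bonded to C8, the carbonyl carbon of that ketene. In `CO[C:2](C)=[C:6]=O`, C2 carries a methyl group and a methoxy group, whose oxygen is attached directly to the reacting carbon, and is double-bonded to C6, the carbonyl carbon of this ketene. Two bonds form between the molecules: C7-C6 joins the isopropyl-bearing carbon to a carbonyl carbon, and C8-C2 joins the methoxy-bearing carbon to a carbonyl carbon. C7-C8 drops to a single bond, and C2-C6 drops to a single bond. In the product `CO[C@:2]1(C)[C:8](=O)[C@:7](C)(C(C)C)[C:6]1=O`, the four-membered ring has its two carbonyl carbons, C8 and C6, opposite each other, each flanked by C2 and C7. The drawing gives C2 and C7 a defined configuration. Every barrier is taken from the separated molecules; barriers are told in electronic energy, at B3LYP-D3(BJ)/def2-SVP; a solvent model enters by single points alone, on the geometries optimised in the gas phase. This step's barrier is 5.7 kcal/mol in the gas phase and 3.0 kcal/mol in a conductor-like polarizable continuum model of acetonitrile; that makes a shift of -2.7 kcal/mol. In the class as counted, 45 steps, the barrier shifts by a median of -4.7 kcal/mol, in eight of ten steps by -6.5 kcal/mol to -3.3 kcal/mol; this step is not one of the counted; it lies above that span. Should a further step of the class come up, to get the barrier in the conductor-like model of acetonitrile, take 4.7 kcal/mol off the one in the gas phase; the margin on that is 1.8 kcal/mol, the span's greatest distance from the median; the margin speaks of the shift alone and leaves open whether the continuum model is right. This step's barrier by the rule is 5.7 kcal/mol less 4.7 kcal/mol, which is 1.0 kcal/mol; the calculation in the conductor-like model of acetonitrile gives 3.0 kcal/mol, and that leaves 2.0 kcal/mol, outside the margin; with nothing taken off the gap would be 2.7 kcal/mol.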